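Start with what sits on the reacting atoms. The nitrile sulfide `Clc1ccc([C:7]#[N+:8][S-:2])cc1` has three reacting atoms in a row: C7, N8 and S2. C7 carries the chlorophenyl ring, N8 stands between the two ends with the formal positive charge, and S2 at the far end carries no group at all and bears the formal negative charge. The alkyne `C1CC1[C:3]#[CH:9]` has two reacting carbons joined by a triple bond. C3 carries the cyclopropyl group and C9 carries a single hydrogen. Those two carbons differ in nothing else.

Each end of the three-atom unit has to find a partner on the alkyne, and there are two ways to line them up. In the first, written out as `Clc1ccc([C:7]#[N+:8][S-:2])cc1.C1CC1[C:3]#[CH:9]>>Clc1ccc(-[c:7]2[n:8][s:2][c:3](C3CC3)[cH:9]2)cc1`, C7-C9 forms and S2-C3 forms. The product is `Clc1ccc(-c2cc(C3CC3)sn2)cc1`, with the cyclopropyl group on the ring carbon bonded to sulfur. Call this the substituted carbon at sulfur path. In the second, written out as `Clc1ccc([C:7]#[N+:8][S-:2])cc1.C1CC1[C:3]#[CH:9]>>Clc1ccc(-[c:7]2[n:8][s:2][cH:9][c:3]2C2CC2)cc1`, C7-C3 forms and S2-C9 forms. The product is `Clc1ccc(-c2nscc2C2CC2)cc1`, with the cyclopropyl group on the ring carbon bonded to the carbon that holds the aryl ring. Call this the substituted carbon at carbon path. Each product has a new five-membered ring, and the two differ in where the cyclopropyl group stands. For anyone who wants one of these isomers, this fork is the whole question.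

The forecaster reasoned that C3 brought up against C7 would push the cyclopropyl group into the ortho positions of the aryl ring. The forecaster thought that placing C3 next to the bare S2 would cost little. It also reasoned that the cyclopropyl group would act as a mild donor and leave C9 as the more nucleophilic alkyne carbon. The pairing of C9 with the electrophilic C7 and of C3 with the sulfur lone pair should give the better orbital overlap. The forecaster expected that the substituted carbon at sulfur path would have the lower barrier.

Energies are given in electronic energy at ωB97M-V/def2-TZVP//B3LYP-D3(BJ)/def2-SVP in the gas phase, unless something else is named, and a barrier is counted from the separated molecules. The blind forecast that the substituted carbon at sulfur path would have the lower barrier does not hold: the barrier in electronic energy above the separated molecules at ωB97M-V/def2-TZVP//B3LYP-D3(BJ)/def2-SVP in the gas phase on the substituted carbon at carbon path, 11.9 kcal/mol, and that on the substituted carbon at sulfur path, 11.5 kcal/mol, are about the same.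

For the shapes of the two transition states, by bond order is meant the Wiberg bond order in the IAO basis, at B3LYP-D3(BJ)/def2-SVP.

Take the path that brings C3 to S2. The optimised structure there has C7-C9 at 2.25 Å and S2-C3 at 2.87 Å at the transition state of the substituted carbon at sulfur path. On average the two forming bonds stand at 18% of their change in bond order. The same structure has a synchronicity of 0.87 at the transition state of the substituted carbon at sulfur path.

Now the path that brings C3 to C7. Its optimised structure has C7-C3 at 2.33 Å and S2-C9 at 2.65 Å at the transition state of the substituted carbon at carbon path. On average the two forming bonds stand at 20% of their change in bond order. Here the calculation has a synchronicity of 0.95 at the transition state of the substituted carbon at carbon path. At the transition state of the substituted carbon at carbon path, S2-C9 and C7-C3 are about equally far along.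

Now the two barriers side by side. The barrier in electronic energy above the separated molecules at ωB97M-V/def2-TZVP//B3LYP-D3(BJ)/def2-SVP in the gas phase of the substituted carbon at sulfur path and that of the substituted carbon at carbon path lie 0.4 kcal/mol apart, which counts as about the same. Read as a choice between the two isomers, the substituted carbon at sulfur path and the substituted carbon at carbon path lie too close to name a winner.

What about the structures behind those barriers? Start with how much bond making each has done. The mean share of their change in bond order that the two forming bonds have made at the transition state of the substituted carbon at carbon path, 20%, and that at the transition state of the substituted carbon at sulfur path, 18%, are about the same. For the position along the path, the transition state is early in both paths.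

A separate question is how evenly the two new bonds move. The synchronicity at the transition state of the substituted carbon at carbon path, 0.95, is larger than that at the transition state of the substituted carbon at sulfur path, 0.87.

Then the far side of the reaction, the two products. The reaction energy in electronic energy between the separate, relaxed molecules of the two sides at ωB97M-V/def2-TZVP//B3LYP-D3(BJ)/def2-SVP in the gas phase on the substituted carbon at carbon path, -85.7 kcal/mol, is higher than that on the substituted carbon at sulfur path, -87.2 kcal/mol.

Last comes the pair of barriers from the method behind the geometries. The barrier in electronic energy above the separated molecules at B3LYP-D3(BJ)/def2-SVP in the gas phase on the substituted carbon at carbon path, 8.6 kcal/mol, is higher than that on the substituted carbon at sulfur path, 7.2 kcal/mol.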